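`CC(C)/[CH:6]=[S+:4]/[O-:2].C/[CH:3]=[CH:7]\OC(F)(F)F`

The ring of atoms in which the bonds change has five members at the saddle point, C6, S4, O2, C7 and C3, in this reaction: `CC(C)/[CH:6]=[S+:4]/[O-:2].C/[CH:3]=[CH:7]\OC(F)(F)F>>CC(C)[C@H:6]1[S:4][O:2][C@H:7](OC(F)(F)F)[C@@H:3]1C`. Start on the left. In `CC(C)/[CH:6]=[S+:4]/[O-:2]` there is a chain of three atoms, C6, S4 and O2: C6 carries an isopropyl group and one hydrogen, C6-S4 is drawn double, and S4 carries O2. S4 has a formal plus and O2 a formal minus, and the two cancel, so this partner is neutral overall. As drawn, the isopropyl group and O2 stand on opposite sides of C6-S4.

The other partner, `C/[CH:3]=[CH:7]\OC(F)(F)F`, has one carbon-carbon double bond, C3-C7, with a methyl group on C3 and, on C7, an oxygen that carries a trifluoromethyl group. The methyl group and that oxygen stand on the same side of the double bond.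

Now the right side, `CC(C)[C@H:6]1[S:4][O:2][C@H:7](OC(F)(F)F)[C@@H:3]1C`. Note to self: walk round the ring as drawn, C6, S4, O2, C7, C3 and back to C6, which makes five ring atoms, with sulfur bonded directly to oxygen. The formal charges are gone. C6-C3 is a new bond, joining the carbon with the isopropyl group to the carbon with the methyl group. O2-C7 is the other new bond, and C7 ends up with two oxygens on it: O2 in the ring and the one that carries the trifluoromethyl group. So two bonds form in this step, while C6-S4 and C3-C7 each drop to a single bond. S4 ends with two single bonds, one to C6 and one to O2. C6, C7 and C3 are all drawn with defined stereo in the product. The transition state of this step is exo. What does it cost to reach it?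

Each number in a solvent rests on single points at the gas-phase geometries, in electronic energy at B3LYP-D3(BJ)/def2-SVP, and is set against the gas phase; the barrier is counted from the complex of the two partners; up to 0.5 kcal/mol counts as about the same. The calculation gives this step a barrier of 17.7 kcal/mol in the gas phase. The conductor-like model lowers the barrier by 0.2 kcal/mol in acetonitrile and lowers it by 0.1 kcal/mol in toluene: both count as about the same as in the gas phase. SMD lowers the barrier by 0.6 kcal/mol in acetonitrile and lowers it by 0.1 kcal/mol in toluene: the second counts as about the same as in the gas phase. The conductor-like model and SMD lie within 0.5 kcal/mol of each other in the barrier, for each solvent. The charges are IAO charges. The labelled atoms are C6, S4 and O2 of the three-atom chain and C3 and C7 of the carbon-carbon double bond: C6-C3 and O2-C7 form at them, and C6-S4 and C3-C7 drop to single bonds. At the transition state the labelled atoms bear 0.26 e less charge, signs aside, than at the reactant end of the path. In every 100 steps computed alike whose labelled atoms bear over 0.10 e less charge, signs aside, at the transition state, acetonitrile in the conductor-like model lowers the barrier in 31, raises it in 34 and leaves it about the same in 35: this step belongs to the 35 with about the same barrier; in SMD acetonitrile lowers this step's barrier. A basis as small as def2-SVP describes oxidised sulfur poorly. B3LYP-D3(BJ)/def2-SVP puts this step's gas-phase barrier too low: on the same geometries ωB97M-V/def2-TZVP gives 25.3 kcal/mol.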